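`C=CCOC(=O)[CH:7]=[CH2:3].C[C:8](=[O:5])[O:1][OH:6]`

I start with the bonds. C7-O6 forms and C3-O6 forms, so O6 ends up bridging the two alkene carbons. O6-O1 breaks, which frees O6 from the peracid. O6-H6 breaks and H6-O5 forms, so the hydrogen moves to the carbonyl oxygen. C7-C3 drops to a single bond. C8-O5 drops to a single bond, and O1-C8 rises to a double bond. That is the whole step: `C=CCOC(=O)[CH:7]=[CH2:3].C[C:8](=[O:5])[O:1][OH:6]>>C=CCOC(=O)[C@H:7]1[CH2:3][O:6]1.C[C:8]([OH:5])=[O:1]`. The alkene partner is `C=CCOC(=O)C=C`, the oxygen carrier is `CC(=O)OO`. I note that the other alkene, in the allyl group, stays as drawn. At the saddle point, the acrylate's carbonyl group is s-cis to the reacting C7-C3 double bond.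

How high is the climb? And how does the answer depend on what I call the barrier? I need a convention. Here it is: barriers are counted from the separated molecules; unless something else is named they are given in electronic energy, in the gas phase, at ωB97M-V/def2-TZVP//B3LYP-D3(BJ)/def2-SVP. With that fixed, the calculation finds a barrier of 28.1 kcal/mol in electronic energy above the separated molecules at ωB97M-V/def2-TZVP//B3LYP-D3(BJ)/def2-SVP in the gas phase.

Now I change the kind of energy, one at a time. Zero-point energy is the vibrational energy that a molecule keeps even in its ground state. With it I get a barrier of 28.1 kcal/mol in electronic energy with zero-point energy above the separated molecules at ωB97M-V/def2-TZVP//B3LYP-D3(BJ)/def2-SVP in the gas phase. Next comes a barrier of 27.9 kcal/mol in enthalpy above the separated molecules at ωB97M-V/def2-TZVP//B3LYP-D3(BJ)/def2-SVP in the gas phase. For the thermal part alone, going from electronic energy to enthalpy at B3LYP-D3(BJ)/def2-SVP in the gas phase moves the barrier, counted from the separated molecules, by 0.2 kcal/mol, which counts as about the same.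

Then free energy. The computed value is a barrier of 40.0 kcal/mol in free energy (harmonic, 1 atm) above the separated molecules at ωB97M-V/def2-TZVP//B3LYP-D3(BJ)/def2-SVP in the gas phase. As for the step that leads there, going from electronic energy to free energy (harmonic, 1 atm) at B3LYP-D3(BJ)/def2-SVP in the gas phase raises the barrier, counted from the separated molecules, by 11.9 kcal/mol. What if the low modes are treated differently? That treatment yields a barrier of 41.2 kcal/mol in free energy (low modes after Grimme, 1 atm) above the separated molecules at ωB97M-V/def2-TZVP//B3LYP-D3(BJ)/def2-SVP in the gas phase. What of the standard state? The harmonic value becomes a barrier of 38.1 kcal/mol in free energy (harmonic, 1 M) above the separated molecules at ωB97M-V/def2-TZVP//B3LYP-D3(BJ)/def2-SVP in the gas phase. With both changes in place I have a barrier of 39.3 kcal/mol in free energy (low modes after Grimme, 1 M) above the separated molecules at ωB97M-V/def2-TZVP//B3LYP-D3(BJ)/def2-SVP in the gas phase.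

Now the level of theory. I keep the structures and swap the method: on the geometries optimised at B3LYP-D3(BJ)/def2-SVP, the saddle point's and those of the minima on both sides, the barrier in electronic energy above the separated molecules in the gas phase comes to 15.2 kcal/mol at B3LYP-D3(BJ)/def2-SVP, 17.4 kcal/mol at B3LYP-D3(BJ)/def2-TZVP, 30.2 kcal/mol at M06-2X/6-311+G(d,p), 19.0 kcal/mol at PBE0-D3(BJ)/def2-SVP and 28.1 kcal/mol at ωB97M-V/def2-TZVP. I take each against the geometry's own level. For the basis set, going from B3LYP-D3(BJ)/def2-SVP to B3LYP-D3(BJ)/def2-TZVP//B3LYP-D3(BJ)/def2-SVP, in electronic energy in the gas phase, raises the barrier, counted from the separated molecules, by 2.2 kcal/mol. For the next functional, going from B3LYP-D3(BJ)/def2-SVP to PBE0-D3(BJ)/def2-SVP//B3LYP-D3(BJ)/def2-SVP, in electronic energy in the gas phase, raises the barrier, counted from the separated molecules, by 3.8 kcal/mol. And for the remaining one, going from B3LYP-D3(BJ)/def2-SVP to M06-2X/6-311+G(d,p)//B3LYP-D3(BJ)/def2-SVP, in electronic energy in the gas phase, raises the barrier, counted from the separated molecules, by 14.9 kcal/mol.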